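How can one step have several barriers, and which number do I quote for this one?

Start with the drawing, before any energy: `C[C:6]([CH3:2])=[CH:1][N-:9][N+:5]#[C:3]C(F)F>>C[C:6](=[CH2:2])/[CH:1]=[N:9]\[N:5]=[CH:3]\C(F)F`. C2 is a methyl carbon on C6, and H2 is one of its hydrogens. C6 carries a second methyl group as well and is double-bonded to C1. C1 is joined to N9, which bears the negative charge. N9 is joined to N5, which bears the positive charge, and N5 is triple-bonded to C3. C3, the atom that receives the hydrogen, carries the difluoromethyl group.

Now compare the two sides. The H2-C2 bond breaks and the H2-C3 bond forms. Along the chain between those two carbons, C2-C6 rises to a double bond, C6-C1 drops to a single bond, C1-N9 rises to a double bond and N5-C3 drops to a double bond.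

As drawn, from left to right, this step is a [1,6] shift of hydrogen from a methyl group, cis to the dipole on the far carbon of the vinyl group, to the nitrile carbon of an N-vinyl nitrile imine, giving an azine. This shift is one of two rival steps of this nitrile imine, and this calculation does not show it to beat the other, ring closure to a 4H-pyrazole.

Three questions are open. How high is the saddle point of this step? From which minimum does the count begin? What becomes of the figure when the structures stay as they are and the level of theory changes?

One convention comes before any number: energies are given in electronic energy at ωB97M-V/def2-TZVP//B3LYP-D3(BJ)/def2-SVP in the gas phase and a barrier is counted from the reactant at its lowest located minimum, unless something else is named. The saddle point of this step stands at a 26.6 kcal/mol barrier in electronic energy above the reactant at its lowest located minimum at ωB97M-V/def2-TZVP//B3LYP-D3(BJ)/def2-SVP in the gas phase.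

Next, the starting point. The path through this saddle point begins in a minimum of its own, and the calculation has a 23.0 kcal/mol barrier in electronic energy above the minimum at the reactant end of the path at ωB97M-V/def2-TZVP//B3LYP-D3(BJ)/def2-SVP in the gas phase. Both figures describe one and the same saddle point, so quote the starting point along with the figure.

Now keep the geometries and change the level. With the saddle point and the minima on both sides kept as optimised at B3LYP-D3(BJ)/def2-SVP, the barrier in electronic energy above the reactant at its lowest located minimum in the gas phase comes to 24.5 kcal/mol at B3LYP-D3(BJ)/def2-SVP, 26.2 kcal/mol at M06-2X/6-31G(d), 23.6 kcal/mol at PBE0-D3(BJ)/def2-SVP, 24.6 kcal/mol at PBE0-D3(BJ)/def2-TZVP and 26.6 kcal/mol at ωB97M-V/def2-TZVP. Each value can also be set against the level that supplied the geometries. For one of them, in electronic energy in the gas phase, the change from B3LYP-D3(BJ)/def2-SVP to M06-2X/6-31G(d)//B3LYP-D3(BJ)/def2-SVP raises the barrier, counted from the reactant at its lowest located minimum, by 1.7 kcal/mol. Next, in electronic energy in the gas phase, the change from B3LYP-D3(BJ)/def2-SVP to PBE0-D3(BJ)/def2-SVP//B3LYP-D3(BJ)/def2-SVP moves the barrier, counted from the reactant at its lowest located minimum, by 0.9 kcal/mol: the two values count as about the same. Finally, in electronic energy in the gas phase, the change from B3LYP-D3(BJ)/def2-SVP to PBE0-D3(BJ)/def2-TZVP//B3LYP-D3(BJ)/def2-SVP moves the barrier, counted from the reactant at its lowest located minimum, by 0.1 kcal/mol: the two values count as about the same.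

Where does the step lead? It leads to the azine `C=C(C)/C=N\N=C\C(F)F`. The step has a -29.9 kcal/mol reaction energy in electronic energy between the minima at the two ends of the path at ωB97M-V/def2-TZVP//B3LYP-D3(BJ)/def2-SVP in the gas phase. It also has a -23.3 kcal/mol reaction energy in electronic energy between the minima at the two ends of the path at B3LYP-D3(BJ)/def2-SVP in the gas phase.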